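`C[B:1](C)[C@H:9]1[CH:7]=[CH:3][CH:2]=[C:6]1c1cccc(C#N)c1>>C[B:1](C)[C@@H:7]1[CH:9]=[C:6](c2cccc(C#N)c2)[CH:2]=[CH:3]1`

`C[B:1](C)[C@H:9]1[CH:7]=[CH:3][CH:2]=[C:6]1C1CC1>>C[B:1](C)[C@@H:7]1[CH:9]=[C:6](C2CC2)[CH:2]=[CH:3]1`

As drawn, from left to right, either reaction is a [1,5]-sigmatropic shift of a boryl group around a cyclopentadiene ring.

What stays the same in the 3-cyanophenyl member and the cyclopropyl member is the core of the molecule: a five-membered carbon ring with two double bonds, and a boron atom bearing two methyl groups. In each reactant the boron atom B1 is bonded to C9, the saturated ring carbon, which also carries a hydrogen. The ring runs from C9 through C7, C3, C2 and C6 and back to C9, with double bonds at C7-C3 and C2-C6. In both reactions B1-C7 forms and B1-C9 breaks, so the boron atom passes from C9 to its ring neighbour C7. As drawn, C7-C3 drops to a single bond and C2-C6 drops to a single bond; C9-C6 rises to a double bond and C3-C2 rises to a double bond.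

The one group that is changed stands on C6: a 3-cyanophenyl group in the 3-cyanophenyl member, a cyclopropyl group in the cyclopropyl member. C6 is an end of neither the bond that forms nor the bond that breaks. It is the direct neighbour of C9, and C7 is bonded to C9 on its other side. Each product is again a cyclopentadiene, with the boron atom on the saturated carbon C7 and the varied group still on C6, so that C9 now stands between the two.

Each structure is optimised at B3LYP-D3(BJ)/def2-SVP, and the harmonic frequencies are computed on it at the same level; the zero of both barriers is the reactant at its lowest located minimum; gaps of 1.0 kcal/mol or less are left uncalled; the barriers are told at B3LYP-D3(BJ)/def2-SVP, in the gas phase, all of them; the free energies are for 298.15 K, each molecule taken as an ideal gas at 1 atm.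

In electronic energy, the 3-cyanophenyl member has a barrier of 5.3 kcal/mol and the cyclopropyl member one of 3.6 kcal/mol; the cyclopropyl member's is the lower by 1.7 kcal/mol.

In free energy the barrier is 6.0 kcal/mol for the 3-cyanophenyl member and 4.2 kcal/mol for the cyclopropyl member; between the two lies a gap of 1.8 kcal/mol, the cyclopropyl member being the lower.

With the change of the kind of energy the 3-cyanophenyl member's barrier moves by +0.7 kcal/mol and the cyclopropyl member's by +0.6 kcal/mol; taken as the cyclopropyl member's barrier less the 3-cyanophenyl member's, the gap is -1.7 kcal/mol in electronic energy and -1.8 kcal/mol in free energy, a move of 0.1 kcal/mol.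

For the 71 pairs counted in this class, which 53 reactions make up, the median size of a barrier's move is 0.6 kcal/mol, that of a gap's move 0.3 kcal/mol; 0.7 kcal/mol or less holds for eight of ten gaps; among the 45 pairs with a called gap in electronic energy the order is the same in free energy for 36, the other way round for none and too close to call for 9; the count holds this pair too.

Should a further pair of this class come up, what the gap is in electronic energy serves as the estimate in free energy, and 0.7 kcal/mol is what eight of ten keep within; a single barrier is another matter: its median move, 0.6 kcal/mol, is at least twice the gap's, 0.3 kcal/mol; the 0.7 kcal/mol comes from the spread of the gaps' moves and holds nothing of the error of the harmonic treatment.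

This pair's own move of the gap, 0.1 kcal/mol, lies within the 0.7 kcal/mol of eight in ten; and the order stands: the lower barrier is the cyclopropyl member's in electronic energy and in free energy.

How often such an estimate holds was counted on some computed cases of the class; for further cases it may hold less often.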